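The methoxycarbonyl member is drawn as `COC(=O)[C:5]1=[CH:9][CH:7]=[CH:4][CH2:3][S:2]1>>COC(=O)[C:5](/[CH:9]=[CH:7]\[CH:4]=[CH2:3])=[S:2]`, and the 1,3-dioxolan-2-yl member as `C1COC([C:5]2=[CH:9][CH:7]=[CH:4][CH2:3][S:2]2)O1>>C1COC([C:5](=[S:2])/[CH:9]=[CH:7]\[CH:4]=[CH2:3])O1`.

Taken from left to right as drawn, the one reaction is a six-electron ring opening of a 2H-thiopyran, in which the bond from sulfur to the saturated ring carbon breaks, to an open-chain thiocarbonyl compound with a cis middle double bond and so is the other.

One group on C5 is the single change between the two structures: the methoxycarbonyl member carries a methoxycarbonyl group there, joined through its carbonyl carbon, and the 1,3-dioxolan-2-yl member carries a 1,3-dioxolan-2-yl group, joined through the ring carbon between its two oxygen atoms. On the left-hand side of each reaction stands a six-membered ring with one sulfur atom and one methylene carbon. On the right-hand side stands an open chain with a carbon-sulfur double bond at one end and a methylene end at the other. In both members, S2-C3 breaks. S2-C5 rises to a double bond, C3-C4 rises to a double bond and C7-C9 rises to a double bond. C4-C7 drops to a single bond and C9-C5 drops to a single bond. The group sits on C5 on both sides of each reaction, and so on an atom whose bonds change: C5 is a ring carbon bonded to S2 and C9 on the left and the thiocarbonyl carbon on the right. The bond that breaks lies one atom off from C5, at S2.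

Which member has the lower, that is the more negative, reaction energy is said only for differences above 1.0 kcal/mol; both reaction energies are defined alike: the difference between the reactant and the product, each at its lowest located minimum, with the left-hand side subtracted; neither the kind of energy nor the medium changes: each number is an electronic reaction energy in the gas phase; the same structures, those optimised at B3LYP-D3(BJ)/def2-SVP, are used at both levels.

For the reaction energy at M06-2X/def2-TZVP the calculation returns 24.2 kcal/mol for the methoxycarbonyl member and 21.4 kcal/mol for the 1,3-dioxolan-2-yl member; the 1,3-dioxolan-2-yl member's reaction energy is the lower of the two, by 2.8 kcal/mol.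

Taken at ωB97M-V/def2-TZVP, the reaction energy is 25.3 kcal/mol in the methoxycarbonyl member's case and 22.0 kcal/mol in the 1,3-dioxolan-2-yl member's; the two differ by 3.3 kcal/mol, with the 1,3-dioxolan-2-yl member the lower.

Subtracting the methoxycarbonyl member's reaction energy from the 1,3-dioxolan-2-yl member's gives the energy of a formal exchange: the 1,3-dioxolan-2-yl member's reaction forwards, the methoxycarbonyl member's backwards.

The methoxycarbonyl member's reaction energy shifts by +1.1 kcal/mol between M06-2X/def2-TZVP and ωB97M-V/def2-TZVP; the 1,3-dioxolan-2-yl member's shifts by +0.6 kcal/mol; with its sign, the difference is -2.8 kcal/mol before and -3.3 kcal/mol after the change, 0.5 kcal/mol apart.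

From 242 reactions of this class 263 pairs were formed and counted: 0.3 kcal/mol is the median size of a difference's change, 1.4 kcal/mol that of a reaction energy's shift; in eight pairs out of ten the change is 0.5 kcal/mol or less; for the 221 pairs that can be ranked at M06-2X/def2-TZVP, the ranking at ωB97M-V/def2-TZVP is the same in 217, reversed in none and too close to call in 4; that count includes this pair.

Given a further pair from this class, the difference at M06-2X/def2-TZVP is kept as the estimate at ωB97M-V/def2-TZVP, with 0.5 kcal/mol either way covering eight cases out of ten; of the 221 ranked pairs the ranking survives in 217; single reaction energies are shifted at least twice as much, 1.4 kcal/mol against 0.3 kcal/mol in the median; the accuracy of either level is not what these counts test.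

This pair's own difference changes by 0.5 kcal/mol between the two settings, within the rule's 0.5 kcal/mol; the 1,3-dioxolan-2-yl member stays the lower member, at M06-2X/def2-TZVP and at ωB97M-V/def2-TZVP.

How often such an estimate holds was counted on some computed cases of the class; for further cases it may hold less often.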